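Start with what the drawing shows. In `C=C/[CH:9]=[N+:2](/C)[O-:3]`, C9 carries a vinyl group and one hydrogen and is double-bonded to N2; N2 carries a methyl group and the formal positive charge, and O3, bonded to N2, has the formal negative charge. In `FC(F)(F)OC[C:4]#[CH:1]`, C4 and C1 are the two ends of a triple bond. C4 carries a methylene group, and that methylene leads through an oxygen to a trifluoromethyl group; C1 carries a single hydrogen. The two ends of the triple bond differ: one bears the substituent, the other bears none.

What has to be known next is which atoms can pair. C9 and O3 are the atoms that take up the two carbons of the triple bond, and two pairings exist. The substituted carbon at carbon path is drawn as `C=C/[CH:9]=[N+:2](/C)[O-:3].FC(F)(F)OC[C:4]#[CH:1]>>C=C[C@H:9]1[N:2](C)[O:3][CH:1]=[C:4]1COC(F)(F)F`: C9-C4 forms and O3-C1 forms. The substituted carbon at oxygen path is drawn as `C=C/[CH:9]=[N+:2](/C)[O-:3].FC(F)(F)OC[C:4]#[CH:1]>>C=C[C@@H:9]1[N:2](C)[O:3][C:4](COC(F)(F)F)=[CH:1]1`: C9-C1 forms and O3-C4 forms. Both products as drawn contain a five-membered ring with N2 bonded to O3, and in both C9-N2 drops to a single bond and C1-C4 to a double bond. Each path makes one new carbon-carbon bond and one new carbon-oxygen bond; they differ in which end of the triple bond goes to C9 and which to O3.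

The drawing shows the fork and stops there. Three things are open. How far have the new bonds come at each transition state? How high is each barrier? And is the gap between the two barriers wide enough to separate the paths at all? Two terms need fixing before any answer: by bond order is meant the Wiberg bond order in the IAO basis, by charge the IAO charge, at B3LYP-D3(BJ)/def2-SVP.

Start with the geometry: the optimised structure has 2.25 Å for C9-C4 and 1.97 Å for O3-C1 at the transition state of the substituted carbon at carbon path. What does the other pairing look like at its saddle point? There the calculation finds 2.16 Å for C9-C1 and 2.08 Å for O3-C4 at the transition state of the substituted carbon at oxygen path.

Heights come next: here the level is ωB97M-V/def2-TZVP//B3LYP-D3(BJ)/def2-SVP in the gas phase, energies are told in electronic energy and a barrier is measured from the separated molecules, save where something else is named. In the calculation, the barrier in electronic energy above the separated molecules at ωB97M-V/def2-TZVP//B3LYP-D3(BJ)/def2-SVP in the gas phase on the substituted carbon at oxygen path, 10.8 kcal/mol, and that on the substituted carbon at carbon path, 10.2 kcal/mol, are about the same. How wide is that gap, exactly? The barrier in electronic energy above the separated molecules at ωB97M-V/def2-TZVP//B3LYP-D3(BJ)/def2-SVP in the gas phase of the substituted carbon at carbon path and that of the substituted carbon at oxygen path lie 0.6 kcal/mol apart, which counts as about the same. Does a gap of that size allow a verdict? The substituted carbon at carbon path and the substituted carbon at oxygen path lie too close to name a winner.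

What can be said of the transition states themselves? Take them one question at a time. Where on its path does each stand? The transition state is early in both paths. On the substituted carbon at carbon path, has one new bond outrun the other? O3-C1 and C9-C4 are about equally far along at the transition state of the substituted carbon at carbon path.

Next the charges, where the two pairings can be set side by side. C9 takes a new carbon-carbon bond on both paths: the charge on C9 at the transition state of the substituted carbon at oxygen path, -0.02 e, and that at the transition state of the substituted carbon at carbon path, -0.02 e, are about the same. O3 takes a new carbon-oxygen bond on both paths: the charge on O3 at the transition state of the substituted carbon at oxygen path, -0.43 e, is more negative than that at the transition state of the substituted carbon at carbon path, -0.40 e. The ends of the triple bond are where the pairings part. For the pairing of C9 with C1, the calculation places -0.25 e on C1 at the transition state of the substituted carbon at oxygen path and 0.01 e on C4. For the pairing of C9 with C4, the saddle point carries -0.13 e on C4 at the transition state of the substituted carbon at carbon path and -0.12 e on C1.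

How do the products stand against the starting molecules? For the two products the calculation has it that the reaction energy in electronic energy between the separate, relaxed molecules of the two sides at ωB97M-V/def2-TZVP//B3LYP-D3(BJ)/def2-SVP in the gas phase on the substituted carbon at oxygen path, -48.7 kcal/mol, is higher than that on the substituted carbon at carbon path, -49.8 kcal/mol.

One check remains: how do the barriers look with the method that produced the geometries? By that calculation, the barrier in electronic energy above the separated molecules at B3LYP-D3(BJ)/def2-SVP in the gas phase on the substituted carbon at oxygen path, 7.4 kcal/mol, is higher than that on the substituted carbon at carbon path, 5.6 kcal/mol.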